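`CCC/[C:3](C)=[S+:2]/[O-:7].C[C:8]#[CH:9]`

A propyl group and a methyl group sit on C3, and a methyl group sits on C8, in the reaction `CCC/[C:3](C)=[S+:2]/[O-:7].C[C:8]#[CH:9]>>CCC[C@@:3]1(C)[S:2][O:7][CH:9]=[C:8]1C`. The step drawn here, read from left to right, is a 1,3-dipolar cycloaddition of a sulfine (a thiocarbonyl oxide) to an alkyne. In the sulfine, the reacting end is a chain of three atoms: C3 is joined by a double bond to S2, and S2 is joined by a single bond to O7. S2, the middle atom of this chain, carries a formal positive charge, and O7, at its end, carries a formal negative charge. Both substituents on C3 are attached through carbon, and no hydrogen stands on that atom. The alkyne supplies two atoms, C8 and C9, which are joined by a triple bond. C8 carries the methyl group, and C9 is the terminal carbon, with one hydrogen. Two bonds form between the molecules. C3-C8 forms, linking the carbon with the propyl and methyl groups to the methyl-bearing carbon of the alkyne. O7-C9 forms, linking the oxygen of the sulfine to the hydrogen-bearing carbon of the alkyne. C3-S2 drops to a single bond, and C8-C9 drops to a double bond. S2-O7 is drawn as a single bond on both sides of the reaction. At the saddle point, the reacting atoms form a ring of five atoms. The product contains a new five-membered ring in which sulfur and oxygen are neighbours and the two alkyne carbons are linked by a double bond. C3 is now a stereocentre, bearing the propyl group, the methyl group, S2 and C8, and the formal charges are gone. Gas phase, electronic energies, barriers from the separated molecules; the geometries come from B3LYP-D3(BJ)/def2-SVP. From B3LYP-D3(BJ)/def2-SVP to B3LYP-D3(BJ)/def2-TZVP this step's barrier goes from 18.0 kcal/mol to 25.8 kcal/mol: by +7.8 kcal/mol. For that change the class's median is +8.2 kcal/mol over 511 steps computed alike; eight of ten lie between +6.9 kcal/mol and +9.8 kcal/mol; this step lies inside that span. In eight of ten or more of these steps the class's median, added to the barrier at B3LYP-D3(BJ)/def2-SVP, gave the barrier at B3LYP-D3(BJ)/def2-TZVP to within 1.6 kcal/mol: on a next step of the class computed alike allow for that much. Held against this step: the sum, 26.2 kcal/mol, lies 0.4 kcal/mol from the barrier at B3LYP-D3(BJ)/def2-TZVP, 25.8 kcal/mol: inside the allowance.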